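I start with the drawn reactant, `CCOC(=O)/[CH:5]=[CH:4]/[CH2:2][CH2:3]/[CH:6]=[CH:9]/C`. C5 carries the ethyl ester group. C9 carries a methyl group. C2 and C3 are the two methylene carbons in the middle of the chain. I commit to the bond changes. C9-C5 forms. C3-C2 breaks. C6-C3 rises to a double bond, and C2-C4 rises to a double bond. C9-C6 drops to a single bond, and C4-C5 drops to a single bond. That leaves `CCOC(=O)[C@H:5]([C@H:9](C)[CH:6]=[CH2:3])[CH:4]=[CH2:2]`, with the ester group on a saturated C5 and two vinyl groups. The reacting atoms form a ring of six atoms at the transition state, a boat, with the ester carbonyl group s-cis to the reacting C4-C5 double bond.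

How high should the climb be? The forecaster reasoned that a boat would pay a penalty over a chair through eclipsing of the two allyl halves. It reasoned that the ester group's conjugation would stabilise the reactant, and that this would add to the barrier. The forecaster thought that the same group could spread the radical character developing at C5, which it expected to give back part of that cost. The methyl group on C9 was expected to help slightly at the other terminus.

What of the energy of reaction? The forecaster argued that the product would lose both the conjugation and the alkene substitution. It expected the adjacent stereocentres to add a further cost, so the product should lie above the reactant.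

Now I need a convention: energies are given in electronic energy at ωB97M-V/def2-TZVP//B3LYP-D3(BJ)/def2-SVP in the gas phase, unless something else is named, and a barrier is counted from the reactant at its lowest located minimum. For this saddle point the calculation finds a 46.2 kcal/mol barrier in electronic energy above the reactant at its lowest located minimum at ωB97M-V/def2-TZVP//B3LYP-D3(BJ)/def2-SVP in the gas phase. On the height of the climb, the blind forecast of 41.0 kcal/mol for the barrier in electronic energy above the reactant at its lowest located minimum at ωB97M-V/def2-TZVP//B3LYP-D3(BJ)/def2-SVP in the gas phase was 5.2 kcal/mol too low. Between the two sides I get a reaction energy of 3.6 kcal/mol in electronic energy between the separate, relaxed molecules of the two sides at ωB97M-V/def2-TZVP//B3LYP-D3(BJ)/def2-SVP in the gas phase. The blind forecast of 7.0 kcal/mol for the reaction energy in electronic energy between the separate, relaxed molecules of the two sides at ωB97M-V/def2-TZVP//B3LYP-D3(BJ)/def2-SVP in the gas phase was 3.4 kcal/mol too high.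

Next I vary the level alone. Side by side, keeping the structures of the saddle point and of the minima on both sides as B3LYP-D3(BJ)/def2-SVP gave them, the barrier in electronic energy above the reactant at its lowest located minimum in the gas phase is 37.8 kcal/mol at B3LYP-D3(BJ)/def2-SVP, 44.6 kcal/mol at B3LYP/6-31G(d), 43.4 kcal/mol at M06-2X/6-311+G(d,p), 46.9 kcal/mol at ωB97X-D/def2-SVP and 46.2 kcal/mol at ωB97M-V/def2-TZVP. I take the shifts one at a time. In electronic energy in the gas phase, the change from B3LYP-D3(BJ)/def2-SVP to B3LYP/6-31G(d)//B3LYP-D3(BJ)/def2-SVP raises the barrier, counted from the reactant at its lowest located minimum, by 6.7 kcal/mol. In electronic energy in the gas phase, the change from B3LYP-D3(BJ)/def2-SVP to M06-2X/6-311+G(d,p)//B3LYP-D3(BJ)/def2-SVP raises the barrier, counted from the reactant at its lowest located minimum, by 5.6 kcal/mol. In electronic energy in the gas phase, the change from B3LYP-D3(BJ)/def2-SVP to ωB97X-D/def2-SVP//B3LYP-D3(BJ)/def2-SVP raises the barrier, counted from the reactant at its lowest located minimum, by 9.1 kcal/mol.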